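The forecaster could see the two structures, the bond that breaks, the level and the medium, and it could see no number of the calculation. Drawn from left to right, the step is `COc1ccc([C:1]2=[CH:5][CH:6]=[CH:8][CH2:3][S:9]2)cc1>>COc1ccc([C:1](/[CH:5]=[CH:6]\[CH:8]=[CH2:3])=[S:9])cc1`.

As drawn, from left to right, this step is a six-electron ring opening of a 2H-thiopyran, in which the bond from sulfur to the saturated ring carbon breaks, to an open-chain thiocarbonyl compound with a cis middle double bond.

What do the drawings themselves say? The ring as drawn holds six atoms, five carbons and one sulfur. S9 is bonded to C1 and to C3, the saturated ring carbon. C1 carries the methoxyphenyl group and a double bond to C5, and a second ring double bond joins C6 and C8. In the open form S9-C3 breaks and S9-C1 rises to a double bond. C5-C1 drops to a single bond, and C6-C5 rises to a double bond. C8-C6 drops to a single bond, and C3-C8 rises to a double bond. The open chain ends in a methylene group at C3, and the thiocarbonyl group stands at C1 beside the aryl ring.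

What should such an opening cost, and what should its saddle point look like? The forecaster reasoned that a carbon-sulfur double bond would be weak beside the sigma bond it replaces, so the open form should lie uphill of the ring. It reasoned that conjugation with the aryl ring and the chain would leave the open form uphill all the same. It expected the methoxyphenyl group on C1 to help the opening by donating into the forming thiocarbonyl carbon. The barrier was thought to lie above that of the oxygen analogue, since the open sulfur product should gain less stabilisation.

The forecaster concluded that an uphill step should have a late transition state. The C3-C8 bond should be largely double there, and the thiocarbonyl should be substantially formed. The forecaster argued that large and polarisable sulfur could keep some overlap across a stretched contact, so the breaking S9-C3 bond should be long at the saddle point.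

How long is S9-C3 in the computed structures? The optimised geometries have S9-C3 measuring 1.83 Å at the reactant end of the path and S9-C3 measuring 2.62 Å at the transition state. The forecast of 2.35 Å for S9-C3 was 0.27 Å too short.

What kind of path joins the ring to the open chain? The path runs in one stage.

How far have the bonds come at the saddle point? By bond order is meant the Wiberg bond order in the IAO basis, by charge the IAO charge, at B3LYP-D3(BJ)/def2-SVP. At the transition state the calculation has S9-C3 with a bond order of 0.29 at the transition state, S9-C1 with a bond order of 1.48 and C3-C8 with a bond order of 1.59. Along the carbon chain stand C6-C5 with a bond order of 1.51, C8-C6 with a bond order of 1.31 and C5-C1 with a bond order of 1.28. S9-C3 stands at 75% of its change in bond order. The blind forecast that the transition state would be late holds: the saddle point is late.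

Where does the charge sit at the two atoms of the breaking bond? The sulfur atom has a charge of 0.16 e on S9 at the reactant end of the path and a charge of -0.09 e on S9 at the transition state. The methylene end has a charge of -0.32 e on C3 at the reactant end of the path and a charge of -0.21 e on C3 at the transition state.

What does the opening cost in energy? The level is ωB97M-V/def2-TZVP//B3LYP-D3(BJ)/def2-SVP in the gas phase, the energies are given in free energy (harmonic, 1 M) and a barrier is counted from the minimum at the reactant end of the path, unless something else is named. The step comes with a reaction energy of 22.7 kcal/mol at ωB97M-V/def2-TZVP//B3LYP-D3(BJ)/def2-SVP in the gas phase, in free energy (harmonic, 1 M), between the minima at the two ends of the path.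

Does a continuum medium touch the climb? Going from the gas phase to the SMD (solvation model based on density) continuum model of acetonitrile at B3LYP-D3(BJ)/def2-SVP, in electronic energy, moves the barrier, counted from the reactant at its lowest located minimum, by 0.2 kcal/mol: the two values count as about the same. Going from the gas phase to the SMD (solvation model based on density) continuum model of toluene at B3LYP-D3(BJ)/def2-SVP, in electronic energy, moves the barrier, counted from the reactant at its lowest located minimum, by 0.1 kcal/mol: the two values count as about the same.

And how high is the saddle point in the gas phase itself? Level after level on the same structures (the saddle point and the minima on both sides, from B3LYP-D3(BJ)/def2-SVP), the barrier in free energy (harmonic, 1 M) above the minimum at the reactant end of the path in the gas phase reads 24.4 kcal/mol at B3LYP-D3(BJ)/def2-SVP, 23.8 kcal/mol at B3LYP-D3(BJ)/6-31G(d), 24.7 kcal/mol at B3LYP-D3(BJ)/def2-TZVP, 31.1 kcal/mol at ωB97X-D/def2-TZVP and 31.8 kcal/mol at ωB97M-V/def2-TZVP. The blind forecast of 30.0 kcal/mol for the barrier in free energy (harmonic, 1 M) above the minimum at the reactant end of the path at ωB97M-V/def2-TZVP//B3LYP-D3(BJ)/def2-SVP in the gas phase was 1.8 kcal/mol too low, which counts as a hit.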